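A: The forecaster thought of one thing on seeing `N#C[C@H]1[C@H](C(F)(F)F)[C@@H:8]2[CH:6]=[CH:9][C@H:7]1[C:1](=O)[O:4]2>>O=[C:1]=[O:4].N#C[C@H]1[C@H](C(F)(F)F)[CH:8]=[CH:6][CH:9]=[CH:7]1`: the bridge from C7 to C8 should leave as carbon dioxide.

B: The step drawn here, read from left to right, is a retro-Diels-Alder loss of carbon dioxide from the bicyclic adduct of a 2-pyrone and an alkene. Which bonds change in the drawing?

A: Two bonds break, C7-C1 and C8-O4. C7-C9 and C6-C8 rise to double bonds, C9-C6 drops to a single bond, and O4-C1 rises to a double bond. The carbocycle has six ring atoms. The cyano group stands on the saturated ring carbon next to C7, and the trifluoromethyl group stands on the saturated ring carbon next to C8.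

B: Did the forecaster treat the two breaking bonds alike?

A: The forecaster reasoned that they differ. It argued that C8-O4 should give way more readily as a polar bond to the ester oxygen. It expected partial positive charge on C8 to be eased by allylic conjugation with C6 and C9. The forecaster judged C7-C1 to be stiffer. It expected the carbon-oxygen distance to be clearly the longer of the two.

B: And the two substituents?

A: The forecaster reasoned that they would stand outside the pericyclic array. It thought they might raise the barrier slightly by opposing positive charge on C8.

B: What did it make of the position of the saddle point?

A: The forecaster judged the loss of carbon dioxide to be strongly downhill, and that should pull the saddle point toward the reactant. It reasoned that two sigma bonds to break would offset that pull, so the transition state should be central.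

B: Now the calculation. What kind of point does it locate?

A: The calculation locates a saddle point with a single imaginary frequency of 553i cm-1, and the path has a single stage.

B: Take the carbon-carbon bond.

A: The reactant shows C7-C1 measuring 1.53 Å at the reactant end of the path, and the optimised saddle point has C7-C1 measuring 1.80 Å at the transition state. The forecast of 2.05 Å for C7-C1 came out 0.25 Å too long.

B: And the carbon-oxygen bond?

A: Here the reactant shows C8-O4 measuring 1.45 Å at the reactant end of the path, and the saddle point has C8-O4 measuring 2.16 Å at the transition state. The forecast of 2.25 Å for C8-O4 came out 0.09 Å too long, which counts as a hit.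

B: How far have those two bonds come?

A: The charges are IAO charges and the bond orders are of Wiberg's kind, in the IAO basis, at B3LYP-D3(BJ)/def2-SVP. The saddle point carries a bond order of 0.58 for C7-C1 at the transition state and a bond order of 0.29 for C8-O4. C7-C1 stands at 38% of its change in bond order, and C8-O4 stands at 68% of its change in bond order. The two breaking bonds have made 53% of their change in bond order on average. The blind forecast that the transition state would be central holds: this is a central transition state. At the transition state, C8-O4 is further along than C7-C1.

B: Which bond carries the motion at the saddle point?

A: Of the stretching of the two breaking bonds in the imaginary mode, C7-C1 makes up 66%.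

B: And the rest of the ring?

A: The same structure carries a bond order of 1.27 for C7-C9 at the transition state, a bond order of 1.44 for C6-C8 and a bond order of 1.44 for C9-C6.

B: What about the atoms of the departing bridge?

A: The reactant has a charge of -0.34 e on O4 at the reactant end of the path and a charge of 0.51 e on C1. The saddle point has a charge of -0.43 e on O4 at the transition state and a charge of 0.53 e on C1.

B: That leaves the energies. Where do the two ends of the step lie?

A: For these, here the level is ωB97M-V/def2-TZVP//B3LYP-D3(BJ)/def2-SVP in the gas phase, energies are told in free energy (harmonic, 1 atm) and a barrier is measured from the reactant at its lowest located minimum, save where something else is named. The calculation gives a reaction energy that comes to -19.5 kcal/mol in free energy (harmonic, 1 atm) between the separate, relaxed molecules of the two sides at ωB97M-V/def2-TZVP//B3LYP-D3(BJ)/def2-SVP in the gas phase.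

B: And the climb to the saddle point?

A: In the calculation, keeping the structures of the saddle point and of the minima on both sides as B3LYP-D3(BJ)/def2-SVP gave them, the barrier in free energy (harmonic, 1 atm) above the reactant at its lowest located minimum in the gas phase is 30.3 kcal/mol at B3LYP-D3(BJ)/def2-SVP, 34.7 kcal/mol at ωB97X-D/6-311+G(d,p), 37.6 kcal/mol at ωB97X-D/def2-SVP, 35.2 kcal/mol at ωB97X-D/def2-TZVP and 37.0 kcal/mol at ωB97M-V/def2-TZVP. The blind forecast of 28.0 kcal/mol for the barrier in free energy (harmonic, 1 atm) above the reactant at its lowest located minimum at ωB97M-V/def2-TZVP//B3LYP-D3(BJ)/def2-SVP in the gas phase came out 9.0 kcal/mol too low.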